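Begin with the two molecules as drawn. `[CH:7]#[N+:3][O-:2]` is a three-atom chain: C7 at one end carries a single hydrogen, O2 at the other end has a formal negative charge, and N3 between them has a formal positive charge. In `CC(=O)OC[CH:6]=[C:1](C)C` the double bond joins C6 to C1. C6 bears one hydrogen and a methylene group linked to the ester group, while C1 bears two methyl groups and no hydrogen.

Which end of the chain meets which alkene carbon? Both ends must bond, and each pairing closes a ring of five atoms. On the path named methyl-bearing carbon at oxygen, C7-C6 and O2-C1 form: `[CH:7]#[N+:3][O-:2].CC(=O)OC[CH:6]=[C:1](C)C>>CC(=O)OC[C@@H:6]1[CH:7]=[N:3][O:2][C:1]1(C)C`. On the path named methyl-bearing carbon at carbon, C7-C1 and O2-C6 form: `[CH:7]#[N+:3][O-:2].CC(=O)OC[CH:6]=[C:1](C)C>>CC(=O)OC[C@H:6]1[O:2][N:3]=[CH:7][C:1]1(C)C`. In both, the bond between C6 and C1 drops to a single bond and C7-N3 drops to a double bond. `CC(=O)OC[C@@H]1C=NOC1(C)C` has the ring oxygen on the carbon with the two methyl groups, and `CC(=O)OC[C@H]1ON=CC1(C)C` has it on the carbon with the ester arm.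

From the structures alone, the forecaster reasoned that the filled orbital of the alkene would feed the empty orbital of the dipole. It thought that the filled orbital would have its largest lobe on C6, and it thought that the empty orbital would be largest at C7. The forecaster expected that this match would favour C7-C6 and that O2 would close onto C1. It reasoned that the carbon end of the dipole should stay away from the fully substituted C1 and that the oxygen end would tolerate that site. The forecaster judged that the two arguments agreed. The forecaster expected that the path with the methyl-bearing carbon at oxygen would have the lower barrier, and it guessed a figure for the gap between the two barriers.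

For the energies that come next, barriers are counted from the separated molecules; unless something else is named they are given in electronic energy, in the gas phase, at ωB97M-V/def2-TZVP//B3LYP-D3(BJ)/def2-SVP. The blind forecast that the methyl-bearing carbon at oxygen path would have the lower barrier holds: the barrier in electronic energy above the separated molecules at ωB97M-V/def2-TZVP//B3LYP-D3(BJ)/def2-SVP in the gas phase on the methyl-bearing carbon at oxygen path, 14.8 kcal/mol, is lower than that on the methyl-bearing carbon at carbon path, 17.2 kcal/mol. On the size of the gap, the blind forecast of 4.0 kcal/mol for the gap by which the methyl-bearing carbon at oxygen path would lie below the other, both barriers taken in electronic energy above the separated molecules at ωB97M-V/def2-TZVP//B3LYP-D3(BJ)/def2-SVP in the gas phase, came out 1.6 kcal/mol too large, which counts as a hit.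

How far have the new bonds come at the two transition states? For the state of the bonds, by bond order is meant the Wiberg bond order in the IAO basis, by charge the IAO charge, at B3LYP-D3(BJ)/def2-SVP. C7-C6 has covered 32% of the way to its product bond order at the transition state of the methyl-bearing carbon at oxygen path, and O2-C1 has covered 22% of the way to its product bond order. The rival path has its own pair of figures: C7-C1 has covered 35% of the way to its product bond order at the transition state of the methyl-bearing carbon at carbon path, and O2-C6 has covered 24% of the way to its product bond order. The transition state is early in both paths.

Now the two paths side by side. The methyl-bearing carbon at oxygen path is favoured over the methyl-bearing carbon at carbon path, of the paths computed. In numbers, the barrier in electronic energy above the separated molecules at ωB97M-V/def2-TZVP//B3LYP-D3(BJ)/def2-SVP in the gas phase of the methyl-bearing carbon at carbon path lies 2.4 kcal/mol above that of the methyl-bearing carbon at oxygen path.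

What do the ends of the chain carry at these saddle points? At the carbon end, the charge on C7 at the transition state of the methyl-bearing carbon at oxygen path, -0.13 e, and that at the transition state of the methyl-bearing carbon at carbon path, -0.12 e, are about the same. At the oxygen end the calculation has O2 with a charge of -0.35 e at the transition state of the methyl-bearing carbon at oxygen path, beside O2 with a charge of -0.33 e at the transition state of the methyl-bearing carbon at carbon path.

The products come next: the reaction energy in electronic energy between the separate, relaxed molecules of the two sides at ωB97M-V/def2-TZVP//B3LYP-D3(BJ)/def2-SVP in the gas phase on the methyl-bearing carbon at oxygen path, -50.8 kcal/mol, is lower than that on the methyl-bearing carbon at carbon path, -47.9 kcal/mol. A final look goes to the level that supplied the geometries, where the barrier in electronic energy above the separated molecules at B3LYP-D3(BJ)/def2-SVP in the gas phase on the methyl-bearing carbon at carbon path, 11.8 kcal/mol, is higher than that on the methyl-bearing carbon at oxygen path, 10.6 kcal/mol.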